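`C[C-:8]=[N+:1]=[C:9](C)O.C[CH3:6]`

A methyl group sits on C8, and a methyl group and a hydroxyl group sit on C9, in the reaction as drawn: `C[C-:8]=[N+:1]=[C:9](C)O.C[CH3:6]>>C/[C:8](=[N:1]/[CH:9](C)O)[CH2:6]C`.

The steps of one class all share one pattern of changing bonds between the same elements; in this step a carbon-carbon bond forms, a carbon-hydrogen bond forms, a carbon-hydrogen bond breaks and a carbon-nitrogen double bond becomes a single bond; the members are steps that start from two molecules, taken from a public data set and computed anew. The sorting looks at the changing bonds and at which of them share an atom, at nothing beyond in the molecules; the members hold up to 10 non-hydrogen atoms.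

What are the two molecules? The first, `C[C-:8]=[N+:1]=[C:9](C)O`, is a chain of C8, N1 and C9 joined by two double bonds. C8 carries a formal negative charge and N1 a formal positive charge; the two charges cancel, so the molecule as a whole is neutral. C8 and C9 bear no hydrogen. The second, `C[CH3:6]`, is ethane: C6 bears a methyl group and three hydrogens, and H6 is the one of these that moves.

Which bonds change, and between which atoms? In ethane, C6-H6 breaks. C6-C8 forms, joining the carbon of ethane to the negatively charged end of the chain. C9-H6 forms at the other end of the chain, and C9-N1 drops to a single bond.

What is new in the product, `C[CH2:6]/[C:8](C)=[N:1]\[CH:9](C)O`? C8 bears an ethyl group beside its methyl group, and C9 bears the former H6 beside its methyl and hydroxyl groups. The formal charges on C8 and N1 are gone.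

Both barriers count from the separated molecules, at B3LYP-D3(BJ)/def2-SVP in the gas phase, with geometries and harmonic frequencies of that level; in this class two molecules meet at the saddle point. Vibrations keep half a quantum each even at absolute zero: the zero-point energy; its change on the way to the saddle point goes into the barrier. This step's barrier: 37.6 kcal/mol in electronic energy, 36.4 kcal/mol with zero-point energy; the correction is -1.2 kcal/mol. 64 steps of the class are counted: their median correction is -0.9 kcal/mol, and four of five run from -1.6 kcal/mol to -0.2 kcal/mol; this step's correction lies inside that range. On a further step of the class take 0.9 kcal/mol off the electronic barrier and keep a margin of 0.7 kcal/mol: that held in at least four of five counted steps. What the median correction gives here, 36.7 kcal/mol, misses the computed 36.4 kcal/mol by 0.3 kcal/mol: inside the margin.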